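`C[C@@H]1[C@@H](C)[C@H:7]2[CH:2]=[N:5][C@:1]1(C)[N:6]=[N:9]2>>C[C@@H]1[C@@H](C)[CH:7]=[CH:2][N:5]=[C:1]1C.[N:9]#[N:6]`

`C[C@@H]1[C@@H](C(F)(F)F)[C@H:7]2[CH:2]=[N:5][C@:1]1(C)[N:6]=[N:9]2>>C[C@@H]1[C@@H](C(F)(F)F)[CH:7]=[CH:2][N:5]=[C:1]1C.[N:9]#[N:6]`

Taken from left to right as drawn, each of the two reactions is a retro-Diels-Alder loss of dinitrogen from the bridged adduct of an azine and an alkene or allene.

The single change between the two structures is one group: the methyl member carries a methyl group on a ring carbon where the trifluoromethyl member carries a trifluoromethyl group. On the left-hand side of each reaction stands one bridged bicyclic molecule, in which C1 and C7 are the bridgeheads, joined by three two-atom bridges: N5 and C2 with a double bond between them, N6 and N9 with a double bond between them, and two ring carbons, each bearing a substituent. On the right-hand side stand two molecules: dinitrogen and a six-membered ring with one nitrogen. In both reactions, C1-N6 breaks and N9-C7 breaks. C1-N5 rises to a double bond, C7-C2 rises to a double bond, N6-N9 rises to a triple bond, and C2-N5 drops to a single bond. The changed group sits on neither C1 nor C7, nor on any other atom whose bonds change. On the left-hand side its ring carbon is the carbon of the two-carbon bridge bonded to C7; on the right-hand side that carbon stands next to the C7-C2 double bond.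

The level B3LYP-D3(BJ)/def2-SVP and electronic energy are common to the four reaction energies; lower means further towards the negative; at 1.0 kcal/mol or less apart, two reaction energies are too close to call; for both members the reaction energy is taken between the separate, relaxed molecules of the two sides, right-hand side less left-hand side; the structures of reactants and products were optimised once, in the gas phase, and both media use them.

The methyl member's reaction energy in the gas phase amounts to -31.5 kcal/mol, the trifluoromethyl member's to -32.1 kcal/mol: too close to call, the difference being 0.6 kcal/mol.

The reaction energies in a conductor-like polarizable continuum model of acetonitrile are -29.0 kcal/mol (the methyl member) and -30.7 kcal/mol (the trifluoromethyl member); the two differ by 1.7 kcal/mol, with the trifluoromethyl member the lower.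

Subtracting the methyl member's reaction energy from the trifluoromethyl member's gives the energy of a formal exchange: the trifluoromethyl member's reaction forwards, the methyl member's backwards.

Putting the conductor-like model of acetonitrile in place of the gas phase shifts the methyl member's reaction energy by +2.5 kcal/mol and the trifluoromethyl member's by +1.4 kcal/mol; the difference between the two changes by 1.1 kcal/mol, from -0.6 kcal/mol to -1.7 kcal/mol.

For this class the count runs over 416 pairs, which draw on 385 reactions: this change of medium shifts a reaction energy by 2.4 kcal/mol and the difference within a pair by 0.3 kcal/mol, median sizes; in eight pairs out of ten the difference changes by at most 0.7 kcal/mol; 191 pairs can be ranked in the gas phase, and in the conductor-like model of acetonitrile the ranking is unchanged in 157, reversed in none and lost, as too close, in 34; this pair was itself counted for the class.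

Looking ahead to the next pair of this class, the difference in the conductor-like model of acetonitrile can be put equal to the one in the gas phase, a rule that is off by 0.7 kcal/mol or less eight times out of ten; the lower member stays the lower in 157 of 191 pairs that can be ranked; one reaction energy alone shifts by 2.4 kcal/mol in the median, at least double the 0.3 kcal/mol of a difference; what is measured is the change of medium, not the error of the continuum model.

This pair's own difference changes by 1.1 kcal/mol between the two settings, outside the rule's 0.7 kcal/mol; and a ranking is possible in the conductor-like model of acetonitrile (the trifluoromethyl member lower) but not in the gas phase.

How often such an estimate holds was counted on some computed cases of the class; for further cases it may hold less often.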